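`Br[C:8]#[N+:5][O-:6].C1CC[C:4](=[S:1])CC1`

The ring of five atoms in which the bonds change runs C8, N5, O6, C4, S1 and back to C8, and the step as drawn is `Br[C:8]#[N+:5][O-:6].C1CC[C:4](=[S:1])CC1>>Br[C:8]1=[N:5][O:6][C:4]2(CCCCC2)[S:1]1`. As drawn, from left to right, this step is a 1,3-dipolar cycloaddition of a nitrile oxide to a thiocarbonyl group.

Three atoms of that ring come from the nitrile oxide, and two come from the thiocarbonyl group. The left side holds two molecules. `[O-:6][N+:5]#[C:8]Br` is the nitrile oxide, a chain of C8, N5 and O6 with a triple bond between C8 and N5, a formal plus charge on N5 and a formal minus charge on O6. C8 carries a bromine atom as its one substituent. `[S:1]=[C:4]1CCCCC1` is cyclohexanethione, a six-membered carbon ring in which C4 bears S1 through a double bond. C4 has no hydrogen atom on it, and C8 has none either. The right side holds one molecule, `BrC1=NOC2(CCCCC2)S1`, drawn with no formal charges.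

Two bonds are new on the product side: C8-S1 joins the carbon end of the nitrile oxide to the sulfur, and O6-C4 joins its oxygen to the thiocarbonyl carbon. No bond is gone outright. C8-N5 drops to a double bond, and S1-C4 drops to a single bond. C4 is a spiro centre in the product, shared by the new five-membered ring and the six-membered carbon ring.

Both reaction energies are taken between the separate, relaxed molecules of the two sides, the reactant side's energy being taken off the product side's; everything here is at B3LYP-D3(BJ)/def2-SVP in the gas phase, the geometries and harmonic frequencies too; the class is one in which two molecules become one. The electronic reaction energy of this step, -47.8 kcal/mol, becomes -45.3 kcal/mol with zero-point energy: the correction amounts to +2.5 kcal/mol. The correction is a change in zero-point energy, the energy that every vibration keeps even at absolute zero: two molecules end as one, so free motion has turned into further vibrations, and the product side holds more zero-point energy. Over 22,029 computed steps of every class in which two molecules become one (up to 28 non-hydrogen atoms), around a median of +4.5 kcal/mol, four in five of the corrections lie from +3.4 kcal/mol to +5.6 kcal/mol; so a step of no known class is estimated by its electronic reaction energy plus 4.5 kcal/mol, with 1.1 kcal/mol as the margin. That margin comes from the classes counted, most of them cycloadditions, and holds less often outside them. In this one class 71 steps are counted: median correction +3.1 kcal/mol, four fifths of them between +2.5 kcal/mol and +4.1 kcal/mol; the step told here stands at the lower end of that range. The class's rule gives a further step's reaction energy with zero-point energy as its electronic reaction energy plus 3.1 kcal/mol, give or take 1.0 kcal/mol, that range's farthest reach from its median; the two margins come from how far the corrections scatter; the error of the level itself is in neither. For this step the coarser estimate is -43.3 kcal/mol, the computed value -45.3 kcal/mol: 2.0 kcal/mol away, outside the coarser rule's margin of 1.1 kcal/mol. By the class's rule the estimate is -47.8 kcal/mol plus 3.1 kcal/mol, or -44.7 kcal/mol: a gap of 0.6 kcal/mol to the computed -45.3 kcal/mol, inside that rule's margin of 1.0 kcal/mol; of the two the class's rule lands nearer. B3LYP-D3(BJ)/def2-SVP puts this step's electronic reaction energy too high: on the same geometries ωB97M-V/def2-TZVP gives -55.6 kcal/mol.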